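Look at the drawing before the numbers. The acetyl member runs `C/[N+:5]([CH2-:3])=[CH:4]/[C:1](C)=O.N#CC[CH:9]=[CH2:6]>>C[N:5]1[CH2:3][CH2:6][C@H:9](CC#N)[C@@H:4]1[C:1](C)=O`. Its dipole `[CH2-:3]/[N+:5](C)=[CH:4]\[C:1](C)=O` has a bare methylene end at C3 and a methyl group on the positively charged N5, and C4 at the far end carries the acetyl group. The alkene `[CH2:6]=[CH:9]CC#N` has an open end at C6 and a cyanomethyl group on C9. Two bonds form, C3-C6 and C4-C9, and C9-C6 and C4-N5 drop to single bonds. The product `CC(=O)[C@H]1[C@@H](CC#N)CCN1C` has a five-membered ring holding one nitrogen.

The second member uses the same alkene with the dipole `C=C/[CH:4]=[N+:5](\[CH2-:3])C`, and a vinyl group stands on C4 where the acetyl group stood. The varied group therefore sits right on an atom that gains a bond.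

The forecaster reasoned that the cyano group of the alkene would act only inductively across its saturated carbon. The forecaster thought that the rate would then hang on the height of the filled orbital of the dipole. It reasoned that the acetyl group would pull the negative charge onto its oxygen and lower that orbital. It expected part of that delocalization to be lost when C4 went tetrahedral. A vinyl group should spread the charge over carbon and raise that orbital slightly. The forecaster thought that this would improve the match with the empty orbital of the alkene. The forecaster expected the vinyl member to have the lower barrier and put a figure on the gap.

The level is ωB97M-V/def2-TZVP//B3LYP-D3(BJ)/def2-SVP in the gas phase, the energies are given in electronic energy and a barrier is counted from the separated molecules, unless something else is named. Each member's transition state is the exo one; the endo paths are not compared here. The blind forecast that the vinyl member would have the lower barrier holds: the barrier in electronic energy above the separated molecules at ωB97M-V/def2-TZVP//B3LYP-D3(BJ)/def2-SVP in the gas phase for the vinyl member, -2.0 kcal/mol, is lower than that for the acetyl member, 4.6 kcal/mol. On the size of the gap, the blind forecast of 3.0 kcal/mol for the gap by which the vinyl member would lie below the other, both barriers taken in electronic energy above the separated molecules at ωB97M-V/def2-TZVP//B3LYP-D3(BJ)/def2-SVP in the gas phase, came out 3.6 kcal/mol too small. For the one swap on C4, the barrier in electronic energy above the separated molecules at ωB97M-V/def2-TZVP//B3LYP-D3(BJ)/def2-SVP in the gas phase of the vinyl member lies 6.6 kcal/mol below that of the acetyl member.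

Now the transition states of the two members. By bond order is meant the Wiberg bond order in the IAO basis, at B3LYP-D3(BJ)/def2-SVP. A chemist who has just changed the group on C4 looks at C4-C9, the new bond at that atom. The optimised structures have C4-C9 at 2.69 Å at the transition state of the acetyl member and C4-C9 at 2.72 Å at the transition state of the vinyl member. The share of its change in bond order that C4-C9 has made at the transition state of the acetyl member, 19%, and that at the transition state of the vinyl member, 18%, are about the same.

Now to C3-C6, the other new bond, at the methylene end of the dipole. C3-C6 at the transition state of the acetyl member, 2.13 Å, is shorter than that bond at the transition state of the vinyl member, 2.24 Å. In bond order, the share of its change in bond order that C3-C6 has made at the transition state of the acetyl member, 39%, is larger than that at the transition state of the vinyl member, 32%.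

Inside the acetyl structure, at the transition state of the acetyl member, C4-C9 is less advanced than C3-C6. Inside the vinyl structure, C3-C6 at the transition state of the vinyl member, 2.24 Å, is shorter than C4-C9, 2.72 Å. Along the path, the transition state is early in both members.

The step ends at the closed ring. The reaction energy in electronic energy between the separate, relaxed molecules of the two sides at ωB97M-V/def2-TZVP//B3LYP-D3(BJ)/def2-SVP in the gas phase for the acetyl member, -57.2 kcal/mol, is higher than that for the vinyl member, -69.6 kcal/mol.

Does the C3-C6 distance at the transition state go along with the barrier here?

In this pair the lower barrier in electronic energy above the separated molecules at ωB97M-V/def2-TZVP//B3LYP-D3(BJ)/def2-SVP in the gas phase goes with the longer C3-C6 distance at the transition state.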